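`Clc1ccc([CH:5]=[N+:3]=[N-:4])cc1.FC(F)[C:7]#[CH:6]>>FC(F)[C:7]1=[CH:6][N:4]=[N:3][C@H:5]1c1ccc(Cl)cc1`

`[CH2:5]=[N+:3]=[N-:4].FC(F)[C:7]#[CH:6]>>FC(F)[C:7]1=[CH:6][N:4]=[N:3][CH2:5]1`

The two reactions shown share their class: either one, taken from left to right as drawn, is a 1,3-dipolar cycloaddition of a diazo compound to an alkyne.

One change separates the two: C5 carries a 4-chlorophenyl group in the 4-chlorophenyl member, and a hydrogen stands in that place in the hydrogen member.

Left-hand side, for each member: two molecules. One is the diazo compound, a chain C5, N3, N4 with C5-N3 and N3-N4 drawn double, N3 formally positive and N4 formally negative. The other is the alkyne, with C7-C6 drawn triple, a hydrogen on C6 and a difluoromethyl group on C7.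

Right-hand side, for each member: one neutral molecule, with a five-membered ring running C5, C7, C6, N4, N3 and back to C5.

Two bonds form, C5-C7 and N4-C6. C5-N3 drops to a single bond. C7-C6 drops to a double bond. The formal charges on N3 and N4 are gone. No pair of atoms bonded on the left stands unbonded on the right.

The changed group sits directly on an atom whose bonds change: on the left on C5, the end carbon of the diazo chain; on the right on C5 again, now a ring atom bonded to C7 and N3. As drawn, C5 is a stereocentre in the 4-chlorophenyl member's product and a methylene carbon in the hydrogen member's. The chlorine stands para on the phenyl ring, away from every bond that changes.

Right-hand side less left-hand side, taken between the separate, relaxed molecules of the two sides: that is either member's reaction energy; in the solvent model no structure is relaxed again: reactants and products stand as optimised in the gas phase; lower means further towards the negative; at 1.0 kcal/mol or less apart, two reaction energies are too close to call; the level B3LYP-D3(BJ)/def2-SVP and electronic energy are common to the four reaction energies.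

The 4-chlorophenyl member's reaction energy in the gas phase amounts to -53.8 kcal/mol, the hydrogen member's to -58.7 kcal/mol; the two differ by 4.9 kcal/mol, with the hydrogen member the lower.

For the reaction energy in a conductor-like polarizable continuum model of toluene the calculation returns -53.7 kcal/mol for the 4-chlorophenyl member and -59.5 kcal/mol for the hydrogen member: a difference of 5.8 kcal/mol, and the hydrogen member lies lower.

Run the hydrogen member's reaction forwards and the 4-chlorophenyl member's backwards, on paper: the energy of that exchange is the hydrogen member's reaction energy less the 4-chlorophenyl member's.

On going from the gas phase to the conductor-like model of toluene the reaction energy of the 4-chlorophenyl member shifts by +0.1 kcal/mol, the one of the hydrogen member by -0.8 kcal/mol; the difference between the two changes by 0.9 kcal/mol, from -4.9 kcal/mol to -5.8 kcal/mol.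

Within the class (329 counted pairs from 315 reactions), one reaction energy shifts by 0.5 kcal/mol and a pair's difference by 0.3 kcal/mol (median sizes); in eight pairs out of ten the difference changes by 0.8 kcal/mol at most; 261 pairs can be ranked in the gas phase, and in the conductor-like model of toluene the ranking is unchanged in 241, reversed in none and lost, as too close, in 20; this pair was itself counted.

On a further pair from this class, the difference in the conductor-like model of toluene can be put equal to the one in the gas phase, a rule that is off by 0.8 kcal/mol or less eight times out of ten; of the 261 ranked pairs the ranking survives in 241; single reaction energies are shifted more, but less than twice as much: 0.5 kcal/mol against 0.3 kcal/mol in the median; what is measured is the change of medium, not the error of the continuum model.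

This pair's own difference changes by 0.9 kcal/mol between the two settings, outside the rule's 0.8 kcal/mol; the hydrogen member stays the lower member, in the gas phase and in the conductor-like model of toluene.

How often such an estimate holds was counted on some computed cases of the class; for further cases it may hold less often.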